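Student: What happens when this nitrile sulfide meets the ethynylfuran, and how high is the barrier?

Tutor: Take the drawing atom by atom: `COC(=O)C[C:3]#[N+:4][S-:8].c1cc([C:6]#[CH:2])co1>>COC(=O)C[c:3]1[n:4][s:8][cH:2][c:6]1-c1ccoc1`. On the left stands a chain of three atoms, C3, N4 and S8, with a triple bond between C3 and N4, a formal plus charge on N4 and a formal minus charge on S8. C3 carries a methylene group, and that methylene group carries the methyl ester. N4 has no substituent of its own, and S8 is the open end of the chain. The partner is a terminal alkyne. C6 is bonded to a carbon of the furan ring, a carbon that has no bond to the ring oxygen. C2 carries the alkyne's hydrogen, and C6-C2 is a triple bond. So each partner offers two end atoms: C3 and S8 on the one side, C6 and C2 on the other.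

Now read the right-hand side. C3 is bonded to C6, and S8 is bonded to C2. These are the two new bonds, C3-C6 and S8-C2, and no bond breaks. The product is an isothiazole, a five-membered ring of C3, N4, S8, C2 and C6, and it bears no formal charges. The ester arm on C3 and the furan ring on C6 stand on neighbouring ring atoms, and the hydrogen on C2 stands beside S8. C3-N4 and C6-C2, triple bonds on the left, are ring bonds on the right.

So how high is the saddle point between these two ends?

No structure was relaxed in a solvent: each number there rests on single points at the gas-phase geometries and is set against the gas phase; energies are electronic, at B3LYP-D3(BJ)/def2-SVP, the barrier counted from the complex of the two partners; 0.5 kcal/mol or less counts as about the same. For this step the calculation finds a barrier of 14.3 kcal/mol in the gas phase. Acetonitrile raises the barrier by 1.5 kcal/mol in the conductor-like model and raises it by 1.6 kcal/mol in SMD. Toluene raises the barrier by 0.7 kcal/mol in the conductor-like model and raises it by 1.1 kcal/mol in SMD. Of the two solvents in the conductor-like model, acetonitrile gives the higher barrier, by 0.8 kcal/mol. The charges are IAO charges. The labelled atoms are C3, N4 and S8 of the nitrile sulfide and C6 and C2 of the alkyne; at them C3-C6 and S8-C2 form, while C3-N4 and C6-C2 pass from triple bonds to ring bonds. The labelled atoms bear about as much charge, whatever its sign, at the transition state as at the reactant end of the path. In every 100 steps computed alike whose labelled atoms bear about as much charge, signs aside, at the transition state, acetonitrile in the conductor-like model lowers the barrier in 48, raises it in 17 and leaves it about the same in 35: this step belongs to the 17 with the higher barrier; in SMD acetonitrile raises this step's barrier.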